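Two bonds are at stake in `CCCc1ccc[c:2]([O:4][C:7](C)=[S:3])c1>>CCCc1ccc[c:2]([S:3][C:7](C)=[O:4])c1`: C2-S3 forms and C2-O4 breaks. As drawn, from left to right, this step is a 1,3 shift of an aryl group from oxygen to sulfur in O-aryl thiono compounds. C2 is the ring carbon that carries O4 on the left of the arrow and S3 on the right, and a propyl group stands on the ring, meta to it. C7 carries a methyl group and stays joined to both O4 and S3 on each side of the arrow. On the left it holds S3 by a double bond and O4 by a single bond, and on the right the two have traded places. The drawn structures therefore ask for a second change at C7: O4-C7 rises to a double bond and C7-S3 drops to a single bond. Three questions are open at this point. How long are the two bonds at C2 in the saddle point between these structures? How far has each of them come there? Where does the charge go as the ring carbon moves from one heteroatom to the other?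

Lengths come into the discussion now. For the bond that breaks, the calculation has C2-O4 measuring 1.39 Å at the reactant end of the path and C2-O4 measuring 1.88 Å at the transition state. For the bond that forms, it has C2-S3 measuring 2.31 Å and C2-S3 measuring 1.78 Å at the product end of the path.

Progress is a separate matter from length, and it needs a definition: the bond orders are of Wiberg's kind, in the IAO basis and the charges are IAO charges, at B3LYP-D3(BJ)/def2-SVP. C2-S3 stands at 52% of its change in bond order at the transition state, and C2-O4 stands at 55% of its change in bond order. Is one of the two further along? At the transition state, C2-O4 and C2-S3 are about equally far along, with a synchronicity of 0.97 at the transition state. This is a central transition state, and along the path the bonds change in one stage. Around C7, the same structure has an O4-C7 bond order of 1.49 at the transition state and a C7-S3 bond order of 1.38.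

Which bond carries the motion across the saddle point? The optimised structure has a single imaginary frequency of 570i cm-1, and C2-O4 makes up 73% of the stretching of the two forming and breaking bonds in the imaginary mode.

The charges answer the remaining question for the two heteroatoms. The oxygen shows a charge of -0.28 e on O4 at the reactant end of the path and a charge of -0.35 e on O4 at the transition state. The sulfur shows a charge of -0.14 e on S3 at the reactant end of the path and a charge of -0.05 e on S3 at the transition state.

How high does the path go, and where does the step end? Unless something else is named, an energy here is an enthalpy at ωB97M-V/def2-TZVP on geometries from B3LYP-D3(BJ)/def2-SVP in the gas phase and a barrier is counted from the minimum at the reactant end of the path. The climb comes out as a 42.2 kcal/mol barrier in enthalpy above the minimum at the reactant end of the path at ωB97M-V/def2-TZVP//B3LYP-D3(BJ)/def2-SVP in the gas phase. The step closes with a reaction energy that comes to -12.8 kcal/mol in enthalpy between the minima at the two ends of the path at ωB97M-V/def2-TZVP//B3LYP-D3(BJ)/def2-SVP in the gas phase.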